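`COC(=O)C[CH2:1][C:3](=O)[N:2]=[N+:8]=[N-:6]`

The question is how high the barrier of this step is, and how many correct numbers one saddle point can carry.

C3 carries a carbonyl oxygen, the methylene carbon C1 and the nitrogen N2, which begins the chain N2, N8, N6. C1 is joined through one further methylene group to a methyl ester. The step as drawn is `COC(=O)C[CH2:1][C:3](=O)[N:2]=[N+:8]=[N-:6]>>COC(=O)C[CH2:1][N:2]=[C:3]=O.[N:8]#[N:6]`.

The step drawn here, read from left to right, is a Curtius rearrangement.

Reading the two sides against each other, C1-N2 forms, C1-C3 breaks and N2-N8 breaks. C3-N2 rises to a double bond, and N8-N6 rises to a triple bond as N8 and N6 leave as a molecule of nitrogen. The carbon chain thus moves from C3 onto N2. How high does the saddle point of this change lie? How far does that figure move with the kind of energy, with the level of theory and with the surrounding medium?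

Energies are given in electronic energy at ωB97M-V/def2-TZVP//B3LYP-D3(BJ)/def2-SVP in the gas phase, unless something else is named, and a barrier is counted from the reactant at its lowest located minimum. For this rearrangement the calculation arrives at a 29.7 kcal/mol barrier in electronic energy above the reactant at its lowest located minimum at ωB97M-V/def2-TZVP//B3LYP-D3(BJ)/def2-SVP in the gas phase.

That figure is the bare electronic energy, and the other kinds of energy now come one at a time. Zero-point vibration is the next term to enter. The climb then stands at a 26.9 kcal/mol barrier in electronic energy with zero-point energy above the reactant at its lowest located minimum at ωB97M-V/def2-TZVP//B3LYP-D3(BJ)/def2-SVP in the gas phase. Next comes a 27.3 kcal/mol barrier in enthalpy above the reactant at its lowest located minimum at ωB97M-V/def2-TZVP//B3LYP-D3(BJ)/def2-SVP in the gas phase. The step beyond that brings a 26.5 kcal/mol barrier in free energy (harmonic, 1 atm) above the reactant at its lowest located minimum at ωB97M-V/def2-TZVP//B3LYP-D3(BJ)/def2-SVP in the gas phase.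

In the next variant the low vibrational modes are handled separately. This variant gives a 26.5 kcal/mol barrier in free energy (low modes after Grimme, 1 atm) above the reactant at its lowest located minimum at ωB97M-V/def2-TZVP//B3LYP-D3(BJ)/def2-SVP in the gas phase.

The standard state of a free energy for a dissolved substance is a fixed reference concentration, whereas for a gas it is a fixed reference pressure. The reference concentration brings a 26.5 kcal/mol barrier in free energy (harmonic, 1 M) above the reactant at its lowest located minimum at ωB97M-V/def2-TZVP//B3LYP-D3(BJ)/def2-SVP in the gas phase, and the variant with the low modes brings a 26.5 kcal/mol barrier in free energy (low modes after Grimme, 1 M) above the reactant at its lowest located minimum at ωB97M-V/def2-TZVP//B3LYP-D3(BJ)/def2-SVP in the gas phase.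

The same passage can also be written as a shift, on the method that produced the geometries. Going from electronic energy to electronic energy with zero-point energy at B3LYP-D3(BJ)/def2-SVP in the gas phase lowers the barrier, counted from the reactant at its lowest located minimum, by 2.8 kcal/mol. Going from electronic energy to enthalpy at B3LYP-D3(BJ)/def2-SVP in the gas phase lowers the barrier, counted from the reactant at its lowest located minimum, by 2.4 kcal/mol. Going from electronic energy to free energy (harmonic, 1 atm) at B3LYP-D3(BJ)/def2-SVP in the gas phase lowers the barrier, counted from the reactant at its lowest located minimum, by 3.1 kcal/mol. Going from electronic energy to free energy (low modes after Grimme, 1 atm) at B3LYP-D3(BJ)/def2-SVP in the gas phase lowers the barrier, counted from the reactant at its lowest located minimum, by 3.2 kcal/mol.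

Now the structures stay as they are and the method changes. Keeping the structures of the saddle point and of the minima on both sides as B3LYP-D3(BJ)/def2-SVP gave them, the barrier in electronic energy above the reactant at its lowest located minimum in the gas phase is 38.0 kcal/mol at B3LYP-D3(BJ)/def2-SVP, 34.7 kcal/mol at M06-2X/6-31G(d), 43.5 kcal/mol at PBE0-D3(BJ)/def2-SVP and 29.7 kcal/mol at ωB97M-V/def2-TZVP. Each of two methods can be set directly against the one behind the geometries. Set against B3LYP-D3(BJ)/def2-SVP, M06-2X/6-31G(d)//B3LYP-D3(BJ)/def2-SVP lowers the barrier, counted from the reactant at its lowest located minimum, by 3.3 kcal/mol, both in electronic energy in the gas phase. Set against B3LYP-D3(BJ)/def2-SVP, PBE0-D3(BJ)/def2-SVP//B3LYP-D3(BJ)/def2-SVP raises the barrier, counted from the reactant at its lowest located minimum, by 5.6 kcal/mol, both in electronic energy in the gas phase.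

The surrounding medium comes last, with two continuum models for each of two solvents. Going from the gas phase to a conductor-like polarizable continuum model of acetonitrile at B3LYP-D3(BJ)/def2-SVP, in electronic energy, lowers the barrier, counted from the reactant at its lowest located minimum, by 1.5 kcal/mol. Going from the gas phase to the SMD (solvation model based on density) continuum model of acetonitrile at B3LYP-D3(BJ)/def2-SVP, in electronic energy, moves the barrier, counted from the reactant at its lowest located minimum, by 0.9 kcal/mol, which counts as about the same. Going from the gas phase to a conductor-like polarizable continuum model of toluene at B3LYP-D3(BJ)/def2-SVP, in electronic energy, moves the barrier, counted from the reactant at its lowest located minimum, by 0.8 kcal/mol, which counts as about the same. Going from the gas phase to the SMD (solvation model based on density) continuum model of toluene at B3LYP-D3(BJ)/def2-SVP, in electronic energy, moves the barrier, counted from the reactant at its lowest located minimum, by 0.3 kcal/mol, which counts as about the same.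

Past the saddle point the step ends in `COC(=O)CCN=C=O` and `N#N`. The path closes with a reaction energy in electronic energy between the minima at the two ends of the path at B3LYP-D3(BJ)/def2-SVP in the gas phase that comes to -45.9 kcal/mol, and beside it stands a reaction energy in electronic energy between the minima at the two ends of the path at ωB97M-V/def2-TZVP//B3LYP-D3(BJ)/def2-SVP in the gas phase that comes to -53.4 kcal/mol.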